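You asked: how high is the barrier for this step, and what does its transition state look like?

Begin with what the forecaster could see, and what it could not. It could see the drawn structures and the bonds that change, and it could see no number of the calculation. You can stand in the same place. Here is the step as drawn: `C/[N:7]=[CH:3]/[CH:1]=[C:5](/c1ccccc1Cl)[O:6][C:2](C)=O>>C[N:7](/[CH:3]=[CH:1]\[C:5](c1ccccc1Cl)=[O:6])[C:2](C)=O`.

As drawn, from left to right, this step is a 1,5-shift of an acyl group from oxygen to nitrogen.

Read the left side slowly. C2 carries a methyl group and a carbonyl oxygen, and it is bound to O6. O6 is bound to C5, which also bears the chlorophenyl ring. From C5 the chain runs through C1 and C3 to N7, which carries a methyl group and is double-bonded to C3. On the right side, N7-C2 is a new bond and O6-C2 is lost. Along the chain, C3-C1 rises to a double bond and C5-O6 rises to a double bond, while N7-C3 drops to a single bond and C1-C5 drops to a single bond.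

From these structures the forecaster reasoned that the step should release energy, with an amide and a conjugated ketone replacing an imine and an ester. The forecaster judged that the transition state should therefore not be late. It also thought that C2 would need to pyramidalize substantially, and that the new bond would need to form in part while the oxygen stayed attached. It concluded that the transition state would be central, with N7-C2 somewhat longer than O6-C2. For the barrier the forecaster argued that a partly positive nitrogen and a partly negative oxygen would develop, with no solvent to assist them. It reasoned that this separation of charge would set the height of the barrier.

Now let the calculation speak. What follows is electronic energy at PBE0-D3(BJ)/def2-TZVP on geometries from B3LYP-D3(BJ)/def2-SVP in the gas phase wherever nothing else is named, with each barrier counted from the minimum at the reactant end of the path. The saddle point on this path has a single imaginary frequency of 312i cm-1. Getting over it takes a 6.4 kcal/mol barrier in electronic energy above the minimum at the reactant end of the path at PBE0-D3(BJ)/def2-TZVP//B3LYP-D3(BJ)/def2-SVP in the gas phase. The blind forecast of 24.0 kcal/mol for the barrier in electronic energy above the minimum at the reactant end of the path at PBE0-D3(BJ)/def2-TZVP//B3LYP-D3(BJ)/def2-SVP in the gas phase lies 17.6 kcal/mol over the calculated value. The step as a whole comes with a reaction energy of -6.0 kcal/mol in electronic energy between the minima at the two ends of the path at PBE0-D3(BJ)/def2-TZVP//B3LYP-D3(BJ)/def2-SVP in the gas phase.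

Next, take the bond being made. In the optimised structure of the saddle point we find N7-C2 at 1.86 Å at the transition state. The forecast of 1.90 Å for N7-C2 is 0.04 Å longer than the calculated value and counts as a hit. The finished bond appears as N7-C2 at 1.40 Å at the product end of the path.

The oxygen side needs two numbers. It starts from O6-C2 at 1.38 Å at the reactant end of the path and reaches O6-C2 at 1.53 Å at the transition state. The forecast of 1.80 Å for O6-C2 is 0.27 Å longer than the calculated value.

Your second question was the look of the transition state, and for that we turn to bond orders. By bond order is meant the Wiberg bond order in the IAO basis, by charge the IAO charge, at B3LYP-D3(BJ)/def2-SVP. The two bonds under exchange appear there as N7-C2 with a bond order of 0.45 at the transition state and O6-C2 with a bond order of 0.70. Inside the chain, the same structure has C3-C1 with a bond order of 1.23 and C1-C5 with a bond order of 1.52. At the two ends of the chain stand N7-C3 with a bond order of 1.65 and C5-O6 with a bond order of 1.19.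

The motion across the saddle point adds one more view: of the stretching of the two forming and breaking bonds in the imaginary mode, N7-C2 makes up 84%. For the timing of the two bonds, the calculation has a synchronicity of 0.85 at the transition state. N7-C2 has made 39% of its change in bond order at the transition state, and O6-C2 has made 29% of its change in bond order. The two forming and breaking bonds have made 34% of their change in bond order on average. The blind forecast that the transition state would be central does not hold: this is an early transition state.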